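Which atoms make up the ring in which the bonds change? Nothing can be said until the structures stand in front of us. Here is the reaction as drawn: `Cl[C:2]([CH:1]=[CH2:9])=[CH2:8].CO/[CH:5]=[CH:4]/C#N>>CO[C@H:5]1[CH2:8][C:2](Cl)=[CH:1][CH2:9][C@@H:4]1C#N`. As drawn, from left to right, this step is a Diels-Alder reaction.

What can the drawing alone tell us? Two bonds form, C9-C4 and C8-C5, and in the drawn product they close a ring of six carbon atoms. C9-C1 drops to a single bond, C2-C8 drops to a single bond and C4-C5 drops to a single bond, while C1-C2 rises to a double bond. The chlorine stays on C2, the methoxy group on C5 and the cyano group on C4.

What has to be known about the saddle point itself? There the reacting atoms, C9, C1, C2, C8, C5 and C4, form a ring of six atoms, and the shape is endo, with the cyano group as the reference group. That geometry and the minima on both sides were optimised at B3LYP-D3(BJ)/def2-SVP, and each other level here is a single point on those geometries.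

Two questions stay open. How high is the barrier at the geometry's own level? And how far does that number differ when M06-2X/6-311+G(d,p) and ωB97X-D/def2-SVP are applied to those geometries?

Here the level is B3LYP-D3(BJ)/def2-SVP in the gas phase, energies are told in electronic energy and a barrier is measured from the separated molecules, save where something else is named. A sceptic wants a baseline before anything else, and the baseline is a 19.3 kcal/mol barrier at B3LYP-D3(BJ)/def2-SVP in the gas phase, in electronic energy, above the separated molecules. Is that figure tied to its level? The first single-point level brings a 22.5 kcal/mol barrier at M06-2X/6-311+G(d,p)//B3LYP-D3(BJ)/def2-SVP in the gas phase, in electronic energy, above the separated molecules. The second single-point level brings a 23.5 kcal/mol barrier at ωB97X-D/def2-SVP//B3LYP-D3(BJ)/def2-SVP in the gas phase, in electronic energy, above the separated molecules.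

What, then, of the whole step, from the two separate molecules to the ring `CO[C@H]1CC(Cl)=CC[C@@H]1C#N`? The baseline here is a reaction energy of -39.3 kcal/mol at B3LYP-D3(BJ)/def2-SVP in the gas phase, in electronic energy, between the separate, relaxed molecules of the two sides. Next comes a reaction energy of -42.4 kcal/mol at M06-2X/6-311+G(d,p)//B3LYP-D3(BJ)/def2-SVP in the gas phase, in electronic energy, between the separate, relaxed molecules of the two sides. The last entry in this series is a reaction energy of -46.9 kcal/mol at ωB97X-D/def2-SVP//B3LYP-D3(BJ)/def2-SVP in the gas phase, in electronic energy, between the separate, relaxed molecules of the two sides.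

One thing is still to be pinned down: the exact distance of each barrier from the baseline. From B3LYP-D3(BJ)/def2-SVP to M06-2X/6-311+G(d,p)//B3LYP-D3(BJ)/def2-SVP the barrier, counted from the separated molecules, rises by 3.2 kcal/mol; both barriers are in electronic energy in the gas phase. For the second single-point level, from B3LYP-D3(BJ)/def2-SVP to ωB97X-D/def2-SVP//B3LYP-D3(BJ)/def2-SVP the barrier, counted from the separated molecules, rises by 4.2 kcal/mol; both barriers are in electronic energy in the gas phase.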